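`CS(=O)(=O)[N:9]=[N+:1]=[N-:5].C1C[CH:4]=[CH:7]O1`

Two bonds have to form, N9-C7 and N5-C4, and the drawing shows none that has to break: `CS(=O)(=O)[N:9]=[N+:1]=[N-:5].C1C[CH:4]=[CH:7]O1>>CS(=O)(=O)[N:9]1[N:1]=[N:5][C@@H:4]2CCO[C@H:7]12`. The two partners are the azide `CS(=O)(=O)[N:9]=[N+:1]=[N-:5]` and the alkene `C1C[CH:4]=[CH:7]O1`. N9 is the azide nitrogen bonded to sulfur, which also carries a methyl group and two oxygens; N5 is the terminal nitrogen, and N1 stands between the two. In the alkene, C7 is the ring carbon bonded to oxygen, and C4 is its partner across the double bond, bonded to a methylene carbon of the same five-membered ring. As drawn, from left to right, this step is a 1,3-dipolar cycloaddition of an azide to an alkene. Read from the drawn product, N9, N1, N5, C4 and C7 make up a new ring of five atoms, and this ring shares C4-C7 with the ring that holds the oxygen. In that drawing N9-N1 drops to a single bond and C7-C4 drops to a single bond, while N1-N5 is drawn double on both sides. Each of C4 and C7 keeps one hydrogen. Two matters stay open in this one case: where the transition state lies on the path, and whether the two new bonds change together or one after the other.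

The bond orders are of Wiberg's kind, in the IAO basis and the charges are IAO charges. Unless something else is named, an energy here is an electronic energy at B3LYP-D3(BJ)/def2-SVP in the gas phase and a barrier is counted from the complex of the two partners. The atoms to watch on the path are N9 and C7 on one side, N5 and C4 on the other. At 25% of the stretch of the path in which the bonds change, the electronic energy at B3LYP-D3(BJ)/def2-SVP in the gas phase is 18.0 kcal/mol above the complex of the two partners, with N9-C7 at 2.41 Å (bond order 0.15), N5-C4 at 2.20 Å (0.26). Where does the transition state lie? The transition state lies at 36% of the stretch of the path in which the bonds change. The climb comes out as a barrier of 18.8 kcal/mol at B3LYP-D3(BJ)/def2-SVP in the gas phase, in electronic energy, above the complex of the two partners. Right beside it stands a barrier of 23.2 kcal/mol at ωB97M-V/def2-TZVP//B3LYP-D3(BJ)/def2-SVP in the gas phase, in electronic energy, above the complex of the two partners. How far have the two forming bonds come at the transition state? At the transition state the two forming bonds stand, on average, at 33% of their change in bond order; under 40% counts as early and over 60% as late, so it is early; the per cent of the stretch measures something else, the place on the way.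

Do N9-C7 and N5-C4 change together or one after the other? Along the path N9-C7 lags behind N5-C4. In the calculation, N5-C4 is half changed at 42% of the stretch of the path in which the bonds change, and N9-C7 is half changed at 62% of that stretch. The path runs in one stage. The bonds to look at again are N9-C7 and N5-C4. At 76% of the stretch of the path in which the bonds change, the electronic energy at B3LYP-D3(BJ)/def2-SVP in the gas phase is 2.7 kcal/mol above the complex of the two partners, with N9-C7 at 1.93 Å (bond order 0.60), N5-C4 at 1.56 Å (0.91). The point at 76% of that stretch is not the path's end: its energy stands 20.6 kcal/mol above the minimum at the product end of the path. The calculation assigns the step a -17.9 kcal/mol reaction energy at B3LYP-D3(BJ)/def2-SVP in the gas phase, in electronic energy, between the minima at the two ends of the path.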